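One partner, `[CH:9]#[N+:5][S-:3]`, is a chain of three heavy atoms. C9 at one end carries one hydrogen and is triple-bonded to N5, the atom with the formal positive charge. S3 at the other end has the formal negative charge. The other partner, `C[C:8](C)=[CH:6]c1ccccc1`, has a carbon-carbon double bond, C8-C6. C8 carries two methyl groups. C6 carries one hydrogen and a phenyl group.

How can these ends meet? C9 and S3 each need one alkene carbon, and there are two ways to pair them. The methyl-bearing carbon at carbon path is `[CH:9]#[N+:5][S-:3].C[C:8](C)=[CH:6]c1ccccc1>>C[C:8]1(C)[CH:9]=[N:5][S:3][C@@H:6]1c1ccccc1`. There C9-C8 forms and S3-C6 forms. The methyl-bearing carbon at sulfur path is `[CH:9]#[N+:5][S-:3].C[C:8](C)=[CH:6]c1ccccc1>>C[C:8]1(C)[S:3][N:5]=[CH:9][C@@H:6]1c1ccccc1`. There C9-C6 forms and S3-C8 forms. In each case C8-C6 drops to a single bond and C9-N5 drops to a double bond. The products are `CC1(C)C=NS[C@@H]1c1ccccc1` and `CC1(C)SN=C[C@@H]1c1ccccc1`. Each holds a five-membered ring.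

Which pairing should have the lower barrier? The forecaster reasoned that C9 would be the compact end and S3 the large, soft end. It reasoned that the short carbon-carbon bond would bring the two methyl groups of C8 too close to C9, while the long bond to sulfur would carry less penalty at C8. The forecaster argued that partial positive character on the carbon approached by sulfur would be better placed on C8 than on C6, and that the phenyl ring would support the new carbon-carbon bond at C6. The forecaster expected that the methyl-bearing carbon at sulfur path would have the lower barrier. The phenyl group on C6 should partly compensate on the rival path, and that should leave the gap moderate.

For the heights of the barriers, barriers are counted from the separated molecules; unless something else is named they are given in electronic energy, in the gas phase, at ωB97M-V/def2-TZVP//B3LYP-D3(BJ)/def2-SVP. The blind forecast that the methyl-bearing carbon at sulfur path would have the lower barrier holds: the barrier in electronic energy above the separated molecules at ωB97M-V/def2-TZVP//B3LYP-D3(BJ)/def2-SVP in the gas phase on the methyl-bearing carbon at sulfur path, 9.9 kcal/mol, is lower than that on the methyl-bearing carbon at carbon path, 12.0 kcal/mol. As to the size of the separation, the blind forecast of 3.0 kcal/mol for the gap by which the methyl-bearing carbon at sulfur path would lie below the other, both barriers taken in electronic energy above the separated molecules at ωB97M-V/def2-TZVP//B3LYP-D3(BJ)/def2-SVP in the gas phase, came out 0.9 kcal/mol too large, which counts as a hit.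

What does this mean for the fork? The methyl-bearing carbon at sulfur path is favoured over the methyl-bearing carbon at carbon path, of the paths computed. In the calculation, the barrier in electronic energy above the separated molecules at ωB97M-V/def2-TZVP//B3LYP-D3(BJ)/def2-SVP in the gas phase of the methyl-bearing carbon at sulfur path lies 2.1 kcal/mol below that of the methyl-bearing carbon at carbon path.

Do the two products stand apart in energy? The reaction energy in electronic energy between the separate, relaxed molecules of the two sides at ωB97M-V/def2-TZVP//B3LYP-D3(BJ)/def2-SVP in the gas phase on the methyl-bearing carbon at carbon path, -51.5 kcal/mol, and that on the methyl-bearing carbon at sulfur path, -51.9 kcal/mol, are about the same.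

How far have the bonds come at the saddle points? By bond order is meant the Wiberg bond order in the IAO basis, by charge the IAO charge, at B3LYP-D3(BJ)/def2-SVP. The transition state is early in both paths, and the mean share of their change in bond order that the two forming bonds have made at the transition state of the methyl-bearing carbon at carbon path, 25%, and that at the transition state of the methyl-bearing carbon at sulfur path, 27%, are about the same.

How evenly do the two forming bonds share that change? The synchronicity at the transition state of the methyl-bearing carbon at carbon path, 0.81, is smaller than that at the transition state of the methyl-bearing carbon at sulfur path, 0.87.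

What do the charges show? S3 and C6 are the atoms to compare across the paths. The charge on S3 at the transition state of the methyl-bearing carbon at sulfur path, -0.04 e, is more negative than that at the transition state of the methyl-bearing carbon at carbon path, -0.01 e. At the saddle points the calculation has -0.13 e on C6 at the transition state of the methyl-bearing carbon at carbon path, beside -0.17 e on C6 at the transition state of the methyl-bearing carbon at sulfur path.

One more pair of barriers remains, from the method behind the structures. The calculation also has a 6.1 kcal/mol barrier in electronic energy above the separated molecules at B3LYP-D3(BJ)/def2-SVP in the gas phase on the methyl-bearing carbon at carbon path. Beside it stands a 5.1 kcal/mol barrier in electronic energy above the separated molecules at B3LYP-D3(BJ)/def2-SVP in the gas phase on the methyl-bearing carbon at sulfur path.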